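How high is the barrier of this one step? As drawn, the step reads `O=C(N(c1c(cccc1)[C:8](n1cncc1)=[CH2:7])Cc1ccc(Cl)cc1)C(F)(F)F.C[CH:5]C>>c1c(ccc(CN(C(=O)C(F)(F)F)c2ccccc2[C:8]([CH2:7][CH:5](C)C)n2cncc2)c1)Cl`.

In kind, the step is an attack of a carbon radical at the unsubstituted end of a vinyl arene.

What has to be known before any energy means something? The bonds come first. One bond has to form, C7-C5, and none breaks as drawn. C7-C8 becomes single, and in the product the unpaired electron is drawn on C8.

Which groups sit on the reacting atoms? C7 carries two hydrogens and nothing else. C8 carries an imidazole ring, bound through nitrogen, and a benzene ring. The ortho position of that benzene ring holds an amide nitrogen with a chlorobenzyl group and a trifluoroacetyl group. C5, in the isopropyl radical, carries one hydrogen and two methyl groups.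

Two questions on geometry stand open. How close are C5 and C7 in the transition structure? And how much has the double bond between C7 and C8 stretched there? The computation returns a C7-C5 length of 2.32 Å in the transition state, alongside a C7-C8 distance of 1.35 Å at the saddle.

What do those lengths stand against? The optimised structures on either side supply the comparison: a C7-C8 distance of 1.33 Å at the reactant end of the path, then a C7-C8 distance of 1.49 Å in the path's last minimum, with a C7-C5 separation of 1.55 Å at the product end.

Only now can the opening question be taken up. For the energies, gas-phase free energy (low modes after Grimme, 1 atm and 298 K) is meant, measured from the complex of both partners. A neural network potential named OrbMol v2 supplied both geometries and energies. The two partners face a 5.5 kcal/mol barrier. The barrier counts from one arrangement and conformer of the partners, and a lower one may exist.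

And what is the balance of the whole step? The calculation puts it at a reaction energy of -24.9 kcal/mol between the minima at either end. The potential was built to copy ωB97M-V with def2-TZVPD.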